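A: The forecaster could see the structures, the bonds that change, the level and the medium. It could see no number from the calculation.

B: What do the structures show?

A: The reactant is `C/[C:5](=[CH:8]/[C:4](=[O:2])C(F)(F)F)[O:3][C:7](=O)c1c(F)c(F)c(F)c(F)c1F` and the product is `C[C:5](=[O:3])/[CH:8]=[C:4](\[O:2][C:7](=O)c1c(F)c(F)c(F)c(F)c1F)C(F)(F)F`. In the reactant the acyl group is attached to O3, and O3 is joined to C5, the carbon that bears the methyl group. C5 is joined through C8 to C4, and C4 bears the trifluoromethyl group and the carbonyl oxygen O2.

B: Which bonds have to change?

A: O2-C7 forms and O3-C7 breaks, so the acyl carbon C7 moves from one oxygen to the other. In the same step C5-O3 gains double-bond character and C4-C8 gains double-bond character. O2-C4 drops to a single bond, and C8-C5 drops to a single bond.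

B: What did the forecaster make of that?

A: The forecaster pictured a cyclic acyl shift through a roughly tetrahedral C7. It reasoned that the pentafluorophenyl ring would make C7 strongly electrophilic and keep the barrier down. The forecaster thought the trifluoromethyl group would make O2 a weaker nucleophile. The forecaster judged the height of the barrier by what such a shift should typically cost.

B: And the position of the saddle point along the path?

A: The forecaster reasoned that two bonds of one kind at one carbon and a step close to thermoneutral would put the transition state in the middle of the path.

B: What about the two distances to C7?

A: The forecaster expected them to come out close to each other. It reasoned that a poorer nucleophile at O2 and a slightly less stable product would leave O3-C7 the shorter of the two, but the argument from stability is mistaken: by Hammond's postulate, a less stable product points to a later transition state and a longer O3-C7.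

B: Now the calculation. What happens to the bond that breaks?

A: The acyl carbon starts on O3, with O3-C7 measuring 1.38 Å at the reactant end of the path. Next comes O3-C7 measuring 1.76 Å at the transition state. The forecast of 1.78 Å for O3-C7 came out 0.02 Å too long, which counts as a hit.

B: And the bond to O2?

A: The optimised saddle point has O2-C7 measuring 1.75 Å. The forecast of 1.85 Å for O2-C7 came out 0.10 Å too long, which counts as a hit. Then comes O2-C7 measuring 1.39 Å at the product end of the path. O2-C7 at the transition state, 1.75 Å, and O3-C7, 1.76 Å, are about the same.

B: Can we go beyond distances?

A: For the next numbers, the bond orders are of Wiberg's kind, in the IAO basis and the charges are IAO charges, at B3LYP-D3(BJ)/def2-SVP.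

B: So how far have the two bonds come?

A: The computed structure has O2-C7 with a bond order of 0.46 at the transition state and O3-C7 with a bond order of 0.46. Along the backbone stand C4-C8 with a bond order of 1.41 and C8-C5 with a bond order of 1.30. Beside them are C5-O3 with a bond order of 1.44 and O2-C4 with a bond order of 1.40. Counted as progress, O2-C7 has made 47% of its change in bond order, and O3-C7 has made 54% of its change in bond order. On average the two forming and breaking bonds stand at 51% of their change in bond order, with a synchronicity of 0.94 at the transition state. On the look of the transition state, the blind forecast that the transition state would be central holds: the saddle point is central.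

B: Is there anything else on the way across?

A: The path has a single stage, and along the path O3-C7 and O2-C7 change together.

B: Then how high is the climb, and what does the surrounding medium do to it?

A: Take the convention first: unless something else is named, an energy here is an electronic energy at ωB97M-V/def2-TZVP on geometries from B3LYP-D3(BJ)/def2-SVP in the gas phase, and a barrier is counted from the reactant at its lowest located minimum. For the medium, going from the gas phase to the SMD (solvation model based on density) continuum model of toluene at B3LYP-D3(BJ)/def2-SVP, in electronic energy, moves the barrier, counted from the reactant at its lowest located minimum, by 0.2 kcal/mol, which counts as about the same. The polar case reads alike in form: going from the gas phase to the SMD (solvation model based on density) continuum model of acetonitrile at B3LYP-D3(BJ)/def2-SVP, in electronic energy, moves the barrier, counted from the reactant at its lowest located minimum, by 0.5 kcal/mol, which counts as about the same.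

B: And the height itself, across the functionals?

A: In the calculation, with the saddle point and the minima on both sides kept as optimised at B3LYP-D3(BJ)/def2-SVP, the barrier in electronic energy above the reactant at its lowest located minimum in the gas phase comes to 14.0 kcal/mol at B3LYP-D3(BJ)/def2-SVP, 18.3 kcal/mol at M06-2X/6-31G(d), 14.4 kcal/mol at PBE0-D3(BJ)/def2-TZVP, 16.6 kcal/mol at ωB97X-D/def2-SVP and 16.3 kcal/mol at ωB97M-V/def2-TZVP. The blind forecast of 22.0 kcal/mol for the barrier in electronic energy above the reactant at its lowest located minimum at ωB97M-V/def2-TZVP//B3LYP-D3(BJ)/def2-SVP in the gas phase came out 5.7 kcal/mol too high.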